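For the bonds to be made and broken, take the labels in `[CH2:8]=[N+:6]=[N-:9].CN(Cc1ccccc1)[C:1]#[N:5]>>CN(Cc1ccccc1)[C:1]1=[N:5][N:9]=[N:6][CH2:8]1`: C8-C1 and N9-N5 are the two to make, and none has to break outright. As drawn, from left to right, this step is a 1,3-dipolar cycloaddition of a diazo compound to a nitrile.

The diazo partner, `[CH2:8]=[N+:6]=[N-:9]`, is diazomethane: a chain of three atoms, with C8 as a methylene carbon bearing two hydrogens, N6 in the middle with the formal positive charge, and N9 at the open end with the formal negative charge. The nitrile partner, `CN(Cc1ccccc1)[C:1]#[N:5]`, is a cyanamide. Its cyano group is C1 triple-bonded to N5, and C1 carries a nitrogen substituent that holds a methyl group and a benzyl group. That amine nitrogen stands outside the reacting atoms and is singly bonded to C1 on both sides of the arrow. N5 has C1 as its one neighbour, which makes it the open end of the cyano group.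

The two ends of the diazo chain go to the two atoms of the cyano group: C8 to C1, and N9 to N5. Carbon joins carbon, and nitrogen joins nitrogen. C8-N6, drawn double in the diazo compound, drops to a single bond. C1-N5, drawn triple in the nitrile, drops to a double bond. N6-N9 is drawn as a double bond on both sides of the arrow.

The product, `CN(Cc1ccccc1)[C:1]1=[N:5][N:9]=[N:6][CH2:8]1`, has a five-membered ring of two carbons and three nitrogens, closed by the new bonds C8-C1 and N9-N5. C8 is now a ring methylene with its two hydrogens, C1 bears the amine nitrogen with its methyl and benzyl groups, and N5, N6 and N9 carry no hydrogen and no formal charge.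

Gas phase, electronic energies, barriers from the separated molecules; the geometries come from B3LYP-D3(BJ)/def2-SVP. This step's barrier is 17.3 kcal/mol at B3LYP-D3(BJ)/def2-SVP and 20.6 kcal/mol at ωB97M-V/def2-TZVP: it moves by +3.3 kcal/mol. That move has a median of +3.5 kcal/mol in its class (44 steps computed alike) and runs from +2.9 kcal/mol to +6.3 kcal/mol in eight of ten: this step lies inside that span. In eight of ten or more of these steps the class's median, added to the barrier at B3LYP-D3(BJ)/def2-SVP, gave the barrier at ωB97M-V/def2-TZVP to within 2.8 kcal/mol: on a next step of the class computed alike allow for that much. On this step itself 17.3 kcal/mol with the median added gives 20.8 kcal/mol, 0.2 kcal/mol from the 20.6 kcal/mol at ωB97M-V/def2-TZVP: within that allowance; taken as it is, the barrier at B3LYP-D3(BJ)/def2-SVP misses that at ωB97M-V/def2-TZVP by 3.3 kcal/mol; this step is itself among the 44 steps counted.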